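The bonds to sort out in `C#C[C@H:3]1[CH:1]=[CH:4][CH2:5]1>>C#C/[CH:3]=[CH:1]\[CH:4]=[CH2:5]` are C3-C5, which has to be broken, and C3-C1, C4-C5 and C1-C4, which each change order; the drawing asks for no bond between atoms that start apart.

The step drawn here, read from left to right, is an electrocyclic ring opening of a cyclobutene.

The reactant is one molecule with six carbons and six hydrogens, and the product has the same atoms. Its ring has four carbons, joined in the order C3, C1, C4, C5, with C5 bonded back to C3. The ring's one double bond is C1-C4, and each of these two carbons bears one hydrogen. C3 is the substituted ring carbon: it bears the ethynyl group and one hydrogen, and it is a stereocentre as drawn. C5 is the ring's methylene, with two hydrogens and its two ring bonds. The triple bond of the ethynyl group stands on neither side of the list of changes: it is drawn the same in reactant and product.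

Now the changes, as drawn. C3-C5 breaks, and the ring opens there. C3-C1 rises to a double bond. C1-C4 drops to a single bond. C4-C5 rises to a double bond.

New in the product `C#C/[CH:3]=[CH:1]\[CH:4]=[CH2:5]` is an open chain with double bonds at C3-C1 and C4-C5. C5 is now a terminal methylene, and C3 is an alkene carbon holding the ethynyl group, with its stereocentre gone. The C3-C1 double bond is drawn with the ethynyl group and C4 on the same side.

On geometries from B3LYP-D3(BJ)/def2-SVP throughout: electronic energies in the gas phase, with barriers from the reactant at its lowest located minimum. At B3LYP-D3(BJ)/def2-SVP this step's barrier is 35.3 kcal/mol, at ωB97M-V/def2-TZVP 39.4 kcal/mol: a move by +4.1 kcal/mol. For that change the class's median is +3.4 kcal/mol over 208 steps computed alike; eight of ten lie between +1.7 kcal/mol and +4.7 kcal/mol; this step lies inside that span. What to allow for on a next step of this class computed alike: 1.7 kcal/mol around the barrier at B3LYP-D3(BJ)/def2-SVP with the class's median added, as in eight of ten or more of these steps. For this step too the sum came within the allowance: 38.7 kcal/mol, 0.7 kcal/mol from its barrier at ωB97M-V/def2-TZVP.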